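Notes for later, the step as drawn: `CC[C:9](=[O:6])/[CH:8]=[C:4](/C)[O:2][C:3](=O)C1CCC1>>CC/[C:9]([O:6][C:3](=O)C1CCC1)=[CH:8]/[C:4](C)=[O:2]`.

The forecaster reasoned that the acyl carbon C3 would travel from O2 to O6 across the conjugated chain. The forecaster pictured C3 partly bonded to both oxygens at the saddle, in a single passage with no true intermediate. The forecaster reasoned that the two ends were almost mirror images, with methyl and ethyl swapping roles on the enol and ketone carbons. The forecaster judged ethyl marginally more electron-releasing than methyl, so the product should lie close to the reactant in energy, perhaps very slightly above it. The forecaster assumed that the cyclobutyl group would be a spectator. The forecaster concluded that a near-balanced step through a symmetrical cyclic array would place the transition state centrally. Both carbon-oxygen bonds at C3 should be nearly equal, each stretched beyond a normal ester bond. The breaking O2-C3 should be a little shorter than the forming O6-C3, since the forecaster assumed a marginally less stable product, but this reasoning mistakenly runs the Hammond postulate backwards: a less stable product implies a later saddle, with the breaking bond the longer of the two. The forecaster reasoned that the shift would demand substantial reorganisation of the conjugated chain, and that this reorganisation would give the barrier its height.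

Now the structures themselves. In the reactant, C3 is the carbonyl carbon of an acyl group carrying a cyclobutyl ring, and it is bonded to O2. O2 is bonded to C4, which also bears a methyl group and is double-bonded to C8. C8 joins C9, the ketone carbon, which bears an ethyl group and is double-bonded to O6. As drawn, O6-C3 forms and O2-C3 breaks. Along the chain, C9-C8 rises to a double bond and C4-O2 rises to a double bond, while O6-C9 and C8-C4 each drop to a single bond.

The step drawn here, read from left to right, is a 1,5-shift of an acyl group between the two oxygens of an enol ester of a 1,3-dicarbonyl compound.

How high is the climb? Energies are given in electronic energy with zero-point energy at ωB97M-V/def2-TZVP//B3LYP-D3(BJ)/def2-SVP in the gas phase, unless something else is named, and a barrier is counted from the minimum at the reactant end of the path. The calculation gives a 13.4 kcal/mol barrier in electronic energy with zero-point energy above the minimum at the reactant end of the path at ωB97M-V/def2-TZVP//B3LYP-D3(BJ)/def2-SVP in the gas phase. The blind forecast of 27.0 kcal/mol for the barrier in electronic energy with zero-point energy above the minimum at the reactant end of the path at ωB97M-V/def2-TZVP//B3LYP-D3(BJ)/def2-SVP in the gas phase was 13.6 kcal/mol too high. Next comes a reaction energy of 0.5 kcal/mol in electronic energy with zero-point energy between the minima at the two ends of the path at ωB97M-V/def2-TZVP//B3LYP-D3(BJ)/def2-SVP in the gas phase.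

On to the two bonds at C3. For scale, the ester bond at the start shows O2-C3 measuring 1.38 Å at the reactant end of the path, and the new ester bond shows O6-C3 measuring 1.38 Å at the product end of the path. The optimised saddle has O6-C3 measuring 1.74 Å at the transition state. The forecast of 1.98 Å for O6-C3 was 0.24 Å too long. On the other side of C3 the same structure has O2-C3 measuring 1.74 Å. The forecast of 1.93 Å for O2-C3 was 0.19 Å too long. O6-C3 at the transition state, 1.74 Å, and O2-C3, 1.74 Å, are about the same. The path runs in one stage, and along the path O2-C3 and O6-C3 change together.

What happens in the chain while C3 moves across? The charges are IAO charges and the bond orders are of Wiberg's kind, in the IAO basis, at B3LYP-D3(BJ)/def2-SVP. The saddle carries a C9-C8 bond order of 1.36 at the transition state and a C4-O2 bond order of 1.40. The remaining two chain bonds show an O6-C9 bond order of 1.40 and a C8-C4 bond order of 1.35.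

Where does the charge sit? One oxygen goes from -0.44 e on O6 at the reactant end of the path to -0.39 e on O6 at the transition state. The other goes from -0.32 e on O2 at the reactant end of the path to -0.39 e on O2 at the transition state. The acyl carbon goes from 0.53 e on C3 at the reactant end of the path to 0.54 e on C3 at the transition state.

Last question: how far along is the shift at the saddle? The computed structure has an O6-C3 bond order of 0.47 and an O2-C3 bond order of 0.48. O6-C3 stands at 48% of its change in bond order, and O2-C3 stands at 52% of its change in bond order. The two forming and breaking bonds have made 50% of their change in bond order on average. The blind forecast that the transition state would be central holds: the saddle point is central.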